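Bonds to make and break, read off `COC(=O)[c:10]1[n:1][n:6][cH:3][n:9][n:8]1.C[C:4]#[C:11]Br>>COC(=O)[C@:10]12[N:1]=[N:6][C@H:3]([N:9]=[N:8]1)[C:11](Br)=[C:4]2C`: C10-C4 and C3-C11 are the two that form.

The step drawn here, read from left to right, is a Diels-Alder reaction of an azine with an alkyne.

The first molecule is a six-membered ring of four nitrogens and two carbons, a tetrazine, with C10 and C3 opposite each other. C10 carries the methyl ester group and C3 carries a hydrogen. The second molecule is a short alkyne, with a methyl group on C4 and bromine on C11. The new bonds pair the ester carbon with the methyl carbon and the hydrogen-bearing ring carbon with the bromine carbon. Nothing comes apart completely: every pair of atoms bonded on the left is still bonded on the right, some with a changed bond order. C4-C11 is a triple bond in the alkyne and a double bond in the product. N1-N6 rises to a double bond, and so does N8-N9. C10-N1, C10-N8, N6-C3 and N9-C3 each drop to a single bond. The product is one bicyclic molecule holding every atom of both partners. C10 and C3 are its bridgeheads, joined by three bridges of two atoms each: two nitrogen pairs and the carbon pair C4-C11.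

A reaction energy here is the product side's energy less the reactant side's, taken between the separate, relaxed molecules of the two sides; the geometries, the harmonic frequencies and the energies all come from one level, B3LYP-D3(BJ)/def2-SVP in the gas phase; throughout this class two molecules become one; free energies are for ideal gases at 298.15 K, each species at 1 atm; the entropy term of a correction is minus that temperature times the change of entropy, so a loss of entropy gives it a plus sign. For this step the calculation gives a reaction energy of -45.9 kcal/mol in electronic energy and of -29.2 kcal/mol in free energy: its correction is +16.7 kcal/mol. By itself the entropy term is +15.0 kcal/mol: of two molecules' translation and rotation only one molecule's is left in the product; zero-point energy and thermal enthalpy make up the other +1.7 kcal/mol of the correction. Taking every class together, over 30,148 computed steps in which two molecules become one, none larger than 28 non-hydrogen atoms, the correction has a median of +18.1 kcal/mol, and four in five lie between +16.0 kcal/mol and +19.8 kcal/mol; so the rule by the count of molecules reads, for a step of no known class: its electronic reaction energy plus 18.1 kcal/mol, with 2.1 kcal/mol as the margin. That count is mostly of cycloadditions, though, and a whole class of any kind can lie outside its margin, often at about 15 kcal/mol. Among 182 counted steps of this class the median correction is +17.7 kcal/mol; +15.7 kcal/mol to +19.3 kcal/mol holds four in five; the step told here stands inside that range. For a further step of the class: add 17.7 kcal/mol to its electronic reaction energy to obtain the one in free energy; margin 2.0 kcal/mol (that range's widest reach from the median: at least four in five of the counted corrections are inside that margin); both margins are on the correction between the two kinds of energy, neither on the level's own error. The rule by the count of molecules, worked on this step, gives -27.8 kcal/mol where the calculation has -29.2 kcal/mol: 1.4 kcal/mol apart, inside that rule's margin of 2.1 kcal/mol. By the class's median, -45.9 kcal/mol plus 17.7 kcal/mol, the estimate for this step is -28.2 kcal/mol: a gap of 1.0 kcal/mol to the computed -29.2 kcal/mol, inside the class's margin of 2.0 kcal/mol; the nearer estimate is the class's.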